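`C[C@@H:7]1[CH:4]=[C:6](c2ccc(Cl)cc2)[CH2:9][S:1]1(=O)=O`

The question is how exchanging the 4-chlorophenyl group on C6 for a trimethylsiloxy group alters the step in which a cyclic sulfone gives up sulfur dioxide.

Both reactions keep the same frame: a five-membered ring that holds a sulfur with two oxygens, one ring double bond and a methyl group. Read by labels, the ring runs S1, C7, C4, C6, C9 and back to S1. C7 carries the methyl group, C4 and C6 share the double bond, and C9 is a methylene carbon. The 4-chlorophenyl member reacts as `C[C@@H:7]1[CH:4]=[C:6](c2ccc(Cl)cc2)[CH2:9][S:1]1(=O)=O>>C/[CH:7]=[CH:4]/[C:6](c1ccc(Cl)cc1)=[CH2:9].O=[S:1]=O`, and the trimethylsiloxy member as `C[Si](C)(C)O[C:6]1=[CH:4][C@@H:7](C)[S:1](=O)(=O)[CH2:9]1>>C[Si](C)(C)O[C:6](/[CH:4]=[CH:7]/C)=[CH2:9].O=[S:1]=O`. In both, C7-S1 and C9-S1 break and sulfur dioxide leaves. C7-C4 rises to a double bond, C6-C9 rises to a double bond, and C4-C6 drops to a single bond.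

The one change sits on C6, an atom with no bond to S1, next to C9, one of the two carbons that part from S1. What does the change do to the barrier? Which sulfur bond has come further at the transition state in each member? Where does each step end?

Start with the barrier. Here the level is ωB97M-V/def2-TZVP//B3LYP-D3(BJ)/def2-SVP in the gas phase, energies are told in electronic energy and a barrier is measured from the reactant at its lowest located minimum, save where something else is named. From the trimethylsiloxy member to the 4-chlorophenyl member the barrier in electronic energy above the reactant at its lowest located minimum at ωB97M-V/def2-TZVP//B3LYP-D3(BJ)/def2-SVP in the gas phase goes up by 3.0 kcal/mol, from 29.4 kcal/mol to 32.4 kcal/mol.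

Now the transition states, where by bond order is meant the Wiberg bond order in the IAO basis, at B3LYP-D3(BJ)/def2-SVP. C9 is bonded to C6. The bond to ask about is C9-S1, and with it C7-S1 on the other side of the sulfur. Which of the two has come further? At the transition state of the 4-chlorophenyl member, C7-S1 is further along than C9-S1, and C7-S1 is further along than C9-S1 at the transition state of the trimethylsiloxy member. Where on the path does the saddle point stand? In the calculation, the transition state is central in both members. And how much of the bond change has been made, and how evenly? Here the two members are about the same in the mean share of their change in bond order that the two breaking bonds have made, the share of its change in bond order that C7-S1 has made, the share of its change in bond order that C9-S1 has made and the synchronicity, all at the transition state.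

Then the end of the step, with the diene and sulfur dioxide apart: the reaction energy in electronic energy between the separate, relaxed molecules of the two sides at ωB97M-V/def2-TZVP//B3LYP-D3(BJ)/def2-SVP in the gas phase for the trimethylsiloxy member, 16.6 kcal/mol, is lower than that for the 4-chlorophenyl member, 18.1 kcal/mol. The pair of barriers can also be set side by side at the geometry's own level: the barrier in electronic energy above the reactant at its lowest located minimum at B3LYP-D3(BJ)/def2-SVP in the gas phase for the 4-chlorophenyl member, 19.3 kcal/mol, is higher than that for the trimethylsiloxy member, 15.1 kcal/mol.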